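`C[C:3]1=[N:8][C:2](N)=[CH:1]CN1N`

Look at four atoms: C1, C2, N8 and C3. At the saddle point the reacting atoms form a ring of four atoms, and every bond that changes in this step lies between them. Here is the reactant, `C[C:3]1=[N:8][C:2](N)=[CH:1]CN1N`, and here is the product, `C[C:3]12N(N)C[CH:1]1[C:2](N)=[N:8]2`.

What can you read off the drawings? In the reactant, C3 carries a methyl group and is joined to N8 by a double bond. N8 is joined to C2, which bears an amino group, and C2 is joined to C1 by a double bond. C1 and C3 are unbonded there; they sit across a six-membered ring from each other. In the product they are joined: C3-C1 forms. Around that new bond the others shift. C2-C1 drops to a single bond. C2-N8 rises to a double bond. C3-N8 drops to a single bond. So one bond forms, none breaks, and the product is a bicycle whose two rings share the new bond.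

Now you want an energy. How high is the climb to that saddle point? And how much does the answer move when the level changes while the structures stay as they are? Before any number, fix the convention: unless something else is named, an energy here is an electronic energy at B3LYP-D3(BJ)/def2-SVP in the gas phase, and a barrier is counted from the minimum at the reactant end of the path. The saddle point and the minima on both sides were optimised there, and each other level is a single point on those structures.

Start with the geometry's own level. The calculation finds a barrier in electronic energy above the minimum at the reactant end of the path at B3LYP-D3(BJ)/def2-SVP in the gas phase that comes to 58.2 kcal/mol. Where does the product end lie? The same treatment yields a reaction energy in electronic energy between the minima at the two ends of the path at B3LYP-D3(BJ)/def2-SVP in the gas phase that comes to 39.5 kcal/mol.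

Next, keep the basis set and leave out the correction term in the name. You then get a barrier in electronic energy above the minimum at the reactant end of the path at B3LYP/def2-SVP//B3LYP-D3(BJ)/def2-SVP in the gas phase that comes to 58.0 kcal/mol. As for the shift, in electronic energy in the gas phase, the change from B3LYP-D3(BJ)/def2-SVP to B3LYP/def2-SVP//B3LYP-D3(BJ)/def2-SVP moves the barrier, counted from the minimum at the reactant end of the path, by 0.2 kcal/mol, which counts as about the same.

Now change both parts of the name. The third level returns a barrier in electronic energy above the minimum at the reactant end of the path at M06-2X/def2-TZVP//B3LYP-D3(BJ)/def2-SVP in the gas phase that comes to 58.0 kcal/mol. Set against the starting point, in electronic energy in the gas phase, the change from B3LYP-D3(BJ)/def2-SVP to M06-2X/def2-TZVP//B3LYP-D3(BJ)/def2-SVP moves the barrier, counted from the minimum at the reactant end of the path, by 0.2 kcal/mol, which counts as about the same. For the product end it has a reaction energy in electronic energy between the minima at the two ends of the path at M06-2X/def2-TZVP//B3LYP-D3(BJ)/def2-SVP in the gas phase that comes to 35.8 kcal/mol.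

One level remains, with the same basis set as the third. Its reaction energy comes first: a reaction energy in electronic energy between the minima at the two ends of the path at ωB97M-V/def2-TZVP//B3LYP-D3(BJ)/def2-SVP in the gas phase that comes to 32.5 kcal/mol. For the climb it has a barrier in electronic energy above the minimum at the reactant end of the path at ωB97M-V/def2-TZVP//B3LYP-D3(BJ)/def2-SVP in the gas phase that comes to 54.8 kcal/mol. And the shift? In electronic energy in the gas phase, the change from B3LYP-D3(BJ)/def2-SVP to ωB97M-V/def2-TZVP//B3LYP-D3(BJ)/def2-SVP lowers the barrier, counted from the minimum at the reactant end of the path, by 3.4 kcal/mol.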